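Look at the two molecules as drawn, and you see a methyl group and a halogen on the end carbon of each ketene: `C[C:8](Cl)=[C:3]=O.CC(F)=[C:2]=[O:6]>>C/C(F)=[C:2]1\[C@@:8](C)(Cl)[C:3](=O)[O:6]1`. The step drawn here, read from left to right, is a [2+2] cycloaddition of two ketenes to a 4-alkylidene beta-lactone (the diketene type).

Take the chlorine-bearing molecule. What sits on C8? A methyl group and a chlorine atom, and a double bond joins C8 to C3. C3 bears a second double bond, to its own oxygen, and nothing else. Now the fluorine-bearing molecule. Its end carbon holds a methyl group and a fluorine atom, and a double bond joins that carbon to C2. C2 is double-bonded in turn to O6.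

Which bonds change? C8-C2 forms, and it joins the chlorine-bearing carbon to the carbon next to O6. C3-O6 forms too, and it joins the oxygen of the fluorine-bearing molecule to the carbon next to C8. Notice which double bond each molecule gives up. In the chlorine-bearing molecule it is the carbon-carbon one: C8-C3 drops to a single bond. In the fluorine-bearing molecule it is the carbon-oxygen one: C2-O6 drops to a single bond.

What is new in the product? A ring of four atoms, C2, C8, C3 and O6, closed by the two new bonds. C3 keeps its oxygen as a carbonyl group, and C2 keeps its double bond to the carbon with the methyl group and the fluorine atom, now outside the ring. C8 bears a methyl group, a chlorine atom, C2 and C3, four different groups, and the product is drawn with one configuration there.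

Electronic energies in the gas phase, barriers from the separated molecules; both levels on geometries from B3LYP-D3(BJ)/def2-SVP. This step's barrier is 16.2 kcal/mol at M06-2X/def2-TZVP and 15.2 kcal/mol at ωB97M-V/def2-TZVP: it moves by -1.0 kcal/mol. The 266 steps of its class computed alike show -0.9 kcal/mol in the median for that change, eight of ten between -1.8 kcal/mol and -0.3 kcal/mol: this step lies inside that span. For a next step of this class computed alike: add the class's median to the barrier at M06-2X/def2-TZVP and allow for 0.9 kcal/mol: so near the sum came to the barrier at ωB97M-V/def2-TZVP in eight of ten or more of these steps. For this step too the sum came within the allowance: 15.3 kcal/mol, 0.1 kcal/mol from its barrier at ωB97M-V/def2-TZVP.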